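At the reactant end of the path, before any bond has started to change, we have a single open-chain molecule, and the step as drawn takes it to a ring: `C/[N:1]=[CH:7]/[C:5](C(F)(F)F)=[N+:2]=[N-:8]>>C[n:1]1[cH:7][c:5](C(F)(F)F)[n:2][n:8]1`. The step drawn here, read from left to right, is a ring closure of an alpha-diazoimine to a 1,2,3-triazole.

Read the left side as you read any starting material on a route plan. Five labelled atoms make up the chain: N1 is bonded to C7, C7 to C5, C5 to N2, and N2 to N8. N1 carries a methyl group and is double-bonded to C7; that pair is the imine. C7 carries one hydrogen besides its two chain neighbours. C5 is the carbon of the diazo group, and it carries the trifluoromethyl group. N2 and N8 complete the diazo group: N2 is drawn with the formal positive charge, N8 with the formal negative charge, and neither nitrogen has a substituent. The imine and the diazo group therefore stand on adjacent carbons, joined by the single bond C7-C5. The two ends of the chain are N1 and N8, and those are the atoms that have to meet.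

The product is a five-membered ring of three nitrogens and two carbons, and it is drawn with no formal charges. Nothing is lost and nothing is added, so the formula is the same on both sides. Walking round the ring, we pass N1, C7, C5, N2, N8 and come back to N1. The methyl group is still on N1, the hydrogen is still on C7 and the trifluoromethyl group is still on C5. N2 and N8 remain bare.

One bond forms in the step: N1-N8, the new bond between the nitrogen with the methyl group and the end nitrogen of the diazo group. No bond breaks as drawn. The rest of the change is a shift of bond orders along the chain. Written with alternating single and double bonds, the ring has C7-C5 as a double bond, so C7-C5 rises to a double bond. In the same writing, N1-C7 drops to a single bond, and so does C5-N2. N2-N8, drawn double in the diazo group on the left, is the ring bond between the two bare nitrogens on the right.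

A bond's progress is the share made of its change in Wiberg bond order from end to end of the path; the energies, electronic, in the gas phase, at B3LYP-D3(BJ)/def2-SVP, count from the minimum at the reactant end of the path. The barrier comes to 6.3 kcal/mol, the reaction energy to -23.7 kcal/mol. The saddle point in numbers: N1-N8 2.33 Å (bond order 0.28). There the forming bond has come 19% of its way; in its class, 54 steps computed alike, the median is 20% and eight of ten lie between 16% and 23%: this step lies inside that span. Up to a reaction energy of -22.4 kcal/mol, their median, these steps make up the more downhill half, with saddle points at a median of 19%; the other half at 21%: in this class the bonds have come less far at the saddle points of the more downhill steps; this step is of the more downhill half. Over 87 classes computed alike the classes' saddle points lie at a median of 27% in the most downhill third of the classes, by their median reaction energies (-107.9 kcal/mol to -31.5 kcal/mol), of 39% in the middle third and of 51% in the third at the uphill end (-9.5 kcal/mol to +39.7 kcal/mol); this step's class, at -22.4 kcal/mol, stands in the middle third; for related steps textbooks know this direction, the more downhill the earlier the saddle point, as the Hammond postulate.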